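A: Seeing `N#CC(=O)CC=O` and the two products, the forecaster thought at once of a four-centre hydrogen shift that splits the chain. The forecaster pictured the hydrogen bridging two carbons in a small ring with poor orbital alignment, and it reasoned that such a shift should cost a great deal.

B: Let us fix the atoms. In the labelled reactant `N#C[C:7](=O)[CH2:1][CH:5]=O`, C1 is the methylene carbon between two carbonyl carbons. C5 is the aldehyde carbon and bears H5. C7 is the ketone carbon and bears the cyano group.

A: And the products are `O=[C:5]=[CH2:1]` and `N#C[CH:7]=O`. Between the pictures, C7-H5 forms, C5-H5 breaks and C1-C7 breaks. C1-C5 rises to a double bond. The reacting atoms C1, C5, C7 and H5 make a ring of four atoms at the transition state.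

B: Did the forecaster see anything that would ease the cost?

A: The forecaster argued that the aldehyde hydrogen would move with hydride-like character. It reasoned that C7 should take up such a hydrogen readily, since a carbonyl oxygen and a cyano group both sit on it. The forecaster concluded that these features would temper the barrier somewhat.

B: And the look of the transition state?

A: The forecaster judged the products to be above the reactant in energy, so it expected a late transition state. It expected H5 to sit closer to C7 than to C5 at that point, with the breaking bond stretched.

B: Then the geometry. Where does H5 stand at the saddle point?

A: The calculation gives C7-H5 at 1.29 Å and C5-H5 at 1.73 Å and C1-C7 at 1.65 Å at the transition state.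

B: What do bond orders say about the same picture?

A: A word on definitions: the charges are IAO charges and the bond orders are of Wiberg's kind, in the IAO basis, at B3LYP-D3(BJ)/def2-SVP on the data set's geometries. For the two bonds to hydrogen the calculation gives a C7-H5 bond order of 0.58 at the transition state and a C5-H5 bond order of 0.21. The carbon skeleton shows a C1-C7 bond order of 0.77 and a C1-C5 bond order of 1.13.

B: How far has each bond come, as a share of its change?

A: On the bonds to hydrogen: C7-H5 has made 65% of its change in bond order, and C5-H5 has made 76% of its change in bond order. On the carbon-carbon bond: C1-C7 has made 21% of its change in bond order. On the three as a group: on average the three forming and breaking bonds stand at 54% of their change in bond order. The calculation also gives a synchronicity of 0.69 at the transition state.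

B: And the charge on the hydrogen in the ring?

A: The calculation gives H5 with a charge of 0.02 e at the transition state, beside C7 with a charge of 0.23 e.

B: Now the energies. What is the convention?

A: For all that comes next, the level is B3LYP-D3/TZVP in the gas phase and the energies are given in electronic energy, unless something else is named; a barrier is counted from the reactant as the data set optimised it on its own. Bond orders and charges are ours, at B3LYP-D3(BJ)/def2-SVP on the geometries of the RGD1 data set; the energies are that set's own, at B3LYP-D3/TZVP; the set assigned the saddle point to this reaction with a trained classifier, and it reports no path followed from it at a DFT level.

B: How high is the saddle point?

A: The calculation gives a barrier of 66.7 kcal/mol in electronic energy at B3LYP-D3/TZVP in the gas phase (above the reactant as the data set optimised it on its own).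

B: And the two sides against each other?

A: The calculation gives a 21.9 kcal/mol reaction energy in electronic energy at B3LYP-D3/TZVP in the gas phase (between the molecules of the two sides, each as the data set optimised it on its own). For the back reaction it gives a reverse barrier in electronic energy at B3LYP-D3/TZVP in the gas phase (above the separate products, each as the data set optimised it on its own) that comes to 44.8 kcal/mol.

B: Then the verdicts, item by item. The barrier?

A: On the barrier: the blind forecast of 62.0 kcal/mol for the barrier in electronic energy at B3LYP-D3/TZVP in the gas phase (above the reactant as the data set optimised it on its own) lies 4.7 kcal/mol under the calculated value.

B: The forming bond?

A: On C7-H5: the blind forecast of 1.34 Å for C7-H5 at the transition state is 0.05 Å longer than the calculated value and counts as a hit.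

B: The breaking bond to hydrogen?

A: On C5-H5: the forecast of 1.48 Å for C5-H5 is 0.25 Å shorter than the calculated value.

B: And the position of the transition state?

A: On the position: the blind forecast that the transition state would be late does not hold: the saddle point is central.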